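`CS[C:1](=[S:4])[O:8][c:3]1ccccc1-c1ccc(Br)cc1>>CS[C:1]([S:4][c:3]1ccccc1-c1ccc(Br)cc1)=[O:8]`

`CS[C:1](=[S:4])[O:8][c:3]1ccccc1C(C)=O>>CS[C:1]([S:4][c:3]1ccccc1C(C)=O)=[O:8]`

Taken from left to right as drawn, each of the two reactions is a 1,3 shift of an aryl group from oxygen to sulfur in O-aryl thiono compounds.

One group separates the two structures: the 4-bromophenyl member carries a 4-bromophenyl ring where the acetyl member carries an acetyl group. In the 4-bromophenyl member this group is joined through a ring carbon, with bromine on the ring carbon para to that link; in the acetyl member it is joined through its carbonyl carbon. On the left-hand side of each reaction, C3 belongs to a benzene ring and bears O8, O8 is joined to C1, and C1 carries S4 as a thiocarbonyl sulfur, along with a methylthio group. On the right-hand side, the aromatic carbon C3 bears S4, S4 is joined to C1, and C1 carries O8 as a carbonyl oxygen. The right-hand side of both reactions has a new bond, C3-S4, which the left-hand side lacks, and C3-O8 breaks and is gone. At C1, O8-C1 rises to a double bond and C1-S4 drops to a single bond. The changed group stands on the ring carbon bonded to C3, on both sides of each reaction: next to an atom whose bonds change, and on none of those atoms. Its neighbouring ring carbon bears O8 on the left-hand side and S4 on the right-hand side.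

The four reaction energies are electronic energies, computed for the gas phase; for both members the reaction energy is taken between the reactant and the product, each at its lowest located minimum, right-hand side less left-hand side; which member has the lower, that is the more negative, reaction energy is said only for differences above 1.0 kcal/mol; reactants and products keep the structures optimised at B3LYP-D3(BJ)/def2-SVP, at whichever level their energy is computed.

At M06-2X/def2-TZVP the reaction energy of the 4-bromophenyl member is -12.4 kcal/mol and that of the acetyl member -10.7 kcal/mol: the 4-bromophenyl member is lower in reaction energy by 1.7 kcal/mol.

The reaction energies at ωB97M-V/def2-TZVP are -13.8 kcal/mol (the 4-bromophenyl member) and -11.9 kcal/mol (the acetyl member), so that the 4-bromophenyl member lies 1.9 kcal/mol lower.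

Run the acetyl member's reaction forwards and the 4-bromophenyl member's backwards, on paper: the energy of that exchange is the acetyl member's reaction energy less the 4-bromophenyl member's.

The step from M06-2X/def2-TZVP to ωB97M-V/def2-TZVP changes the reaction energy of the 4-bromophenyl member by -1.4 kcal/mol and that of the acetyl member by -1.2 kcal/mol; the difference was +1.7 kcal/mol and becomes +1.9 kcal/mol: a change of 0.2 kcal/mol.

From 145 reactions of this class 160 pairs were formed and counted: a pair's difference changes by a median of 0.1 kcal/mol, against 1.3 kcal/mol for a reaction energy alone, both as sizes; in eight pairs out of ten the change is 0.2 kcal/mol or less; a lower member can be named at M06-2X/def2-TZVP in 52 pairs: at ωB97M-V/def2-TZVP the same member is lower in 50, the other in none, and the call is too close in 2; the pairs counted for the class include this pair.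

If a further pair from the class is to be judged, the difference at M06-2X/def2-TZVP is kept as the estimate at ωB97M-V/def2-TZVP, with 0.2 kcal/mol either way covering eight cases out of ten; of the 52 ranked pairs the ranking survives in 50; for a single reaction energy the median shift is 1.3 kcal/mol: at least twice a difference's 0.1 kcal/mol; the counts compare one setting with the other and give no verdict on either level.

In this pair the difference changes by 0.2 kcal/mol, within the rule's 0.2 kcal/mol; at M06-2X/def2-TZVP as at ωB97M-V/def2-TZVP, the lower reaction energy belongs to the 4-bromophenyl member.

How often such an estimate holds was counted on some computed cases of the class; for further cases it may hold less often.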